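The labelled reaction, `COC(=O)N[c:2]1nc[cH:8][n:9][n:7]1.CC(C)(F)[C:4]#[CH:6]>>COC(=O)N[c:2]1nc[cH:8][cH:6][c:4]1C(C)(C)F.[N:9]#[N:7]`, places a methoxycarbonylamino group on C2 of the six-membered ring, whose neighbours in the ring are N7 and an unlabelled nitrogen. C8 of that ring bears a hydrogen and is bonded to N9 and to an unlabelled ring carbon, which also bears a hydrogen. In the alkyne, C4 bears a carbon with two methyl groups and a fluorine, and C6 bears a hydrogen. As drawn, from left to right, this step is a Diels-Alder reaction of a triazine or pyridazine with an alkyne in which dinitrogen leaves in the same kinetic step. From the saddle point the path followed at this level leads down to the aromatic ring and dinitrogen and passes the bicyclic adduct's geometry without stopping at a minimum. Two bonds form between the two molecules: C2-C4 joins the ring carbon with the methoxycarbonylamino group to the substituted alkyne carbon, and C8-C6 joins the ring carbon with its hydrogen to the terminal alkyne carbon. Two bonds of the triazine ring break: C2-N7 and N9-C8. N7 and N9 stay bonded to each other, and N7-N9 is the triple bond of dinitrogen in the products. C4-C6, a triple bond in the alkyne, is a ring bond in the new six-membered ring, a pyridine. In that pyridine, C4 and C6 stand where N7 and N9 stood: C4 bears the fluorinated carbon and is bonded to C2, and C6 bears its hydrogen and is bonded to C8. One level throughout, B3LYP-D3(BJ)/def2-SVP, gas phase, geometries and harmonic frequencies included; in this class two molecules meet at the saddle point; each barrier is taken from the separated molecules. At absolute zero the vibrations still hold energy, the zero-point energy; its change up to the saddle point corrects the electronic barrier. This step's barrier is 18.4 kcal/mol in electronic energy and 19.2 kcal/mol with zero-point energy: a correction of +0.8 kcal/mol. The corrections of 296 counted steps of the class have a median of +0.8 kcal/mol; four fifths lie from +0.5 kcal/mol to +1.1 kcal/mol; the step told here lies inside that range. A margin of 0.3 kcal/mol around the electronic barrier plus 0.8 kcal/mol took in at least four in five of these steps: keep it for a further step. 18.4 kcal/mol plus 0.8 kcal/mol makes 19.2 kcal/mol; computed: 19.2 kcal/mol; the gap, 0.0 kcal/mol, lies inside the margin.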